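The forecaster could see a drawing and the bonds that change, and it could see no energy and no length. The drawing is this: `C[C:7]1=[N+:6]([O-:5])CCC1.COC(=O)OC[C:4]#[CH:8]>>COC(=O)OC[C:4]1=[CH:8][C@:7]2(C)CCC[N:6]2[O:5]1`. As drawn, from left to right, this step is a 1,3-dipolar cycloaddition of a nitrone to an alkyne. Partner A is `C[C:7]1=[N+:6]([O-:5])CCC1`, which bears O5, N6 and C7, and partner B is `[CH:8]#[C:4]COC(=O)OC`, which bears C4 and C8. In partner A, C7 bears a methyl group and lies in a five-membered ring with N6. In partner B, C8 is the terminal alkyne carbon, and C4 is the internal one, which bears the methylene group of the carbonate. Two bonds form, C7-C8 and O5-C4, and a new five-membered ring closes through O5, N6, C7, C8 and C4. C7-N6 drops to a single bond, and C8-C4 drops to a double bond.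

What could be reasoned from this alone? The forecaster reasoned that the alkyne offered no strong electronic bias toward a lower barrier. It thought that the quaternary centre forming at C7 would add cost. It expected a barrier slightly raised by that centre. The forecaster mistook C7 for the nucleophilic end, which in a nitrone is the oxygen, and argued that C8 would be the easier carbon to reach. It expected C7-C8 to be the more advanced partial bond. It expected O5-C4 to lag at the internal carbon. The forecaster reasoned that both bonds would still stand well short of their final lengths. It thought that the alkyne would have only partly bent. The forecaster concluded that the transition state would be early.

A sceptic wants distances before anything else. How long is C7-C8 at the saddle point? The optimised structure has C7-C8 at 2.14 Å at the transition state. The forecast of 2.15 Å for C7-C8 came out 0.01 Å too long, which counts as a hit. And the carbon-oxygen bond? The same structure has O5-C4 at 2.13 Å. As to this distance, the forecast of 2.30 Å for O5-C4 came out 0.17 Å too long. A distance needs a reference point, and the finished ring supplies one: the calculation has C7-C8 at 1.51 Å at the product end of the path and O5-C4 at 1.35 Å.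

What has to be known next is how much bonding exists at the saddle point. By bond order is meant the Wiberg bond order in the IAO basis, by charge the IAO charge, at B3LYP-D3(BJ)/def2-SVP. The two new contacts carry a bond order of 0.36 for C7-C8 at the transition state and a bond order of 0.30 for O5-C4. Among the bonds already present, the same structure has a bond order of 1.31 for C7-N6, a bond order of 2.47 for C8-C4 and a bond order of 1.23 for N6-O5. How far have the new contacts come from their starting point? C7-C8 has made 37% of its change in bond order at the transition state, and O5-C4 has made 28% of its change in bond order. On average the two forming bonds stand at 32% of their change in bond order. How even is the pair? The calculation reports a synchronicity of 0.87 at the transition state. Does the path pause anywhere? The path runs in one stage. Regarding the position of this saddle point, the blind forecast that the transition state would be early holds: this is an early transition state.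

How much charge passes between the partners? Partner A has given up 0.08 e of charge at the transition state, and partner B has taken up 0.08 e of charge at the transition state. Which pair of frontier orbitals stands closer? Partner A offers the HOMO of partner A at -5.5 eV at B3LYP-D3(BJ)/def2-SVP, and partner B offers the LUMO of partner B at 0.3 eV at B3LYP-D3(BJ)/def2-SVP. The gap from the HOMO of partner A to the LUMO of partner B at B3LYP-D3(BJ)/def2-SVP, 5.8 eV, is smaller than the gap from the HOMO of partner B to the LUMO of partner A at B3LYP-D3(BJ)/def2-SVP, 7.5 eV.

Energies remain to be asked about, and the level is ωB97M-V/def2-TZVP//B3LYP-D3(BJ)/def2-SVP in the gas phase, the energies are given in electronic energy with zero-point energy and a barrier is counted from the separated molecules, unless something else is named. What does the whole step release? The calculation arrives at a -46.5 kcal/mol reaction energy in electronic energy with zero-point energy between the separate, relaxed molecules of the two sides at ωB97M-V/def2-TZVP//B3LYP-D3(BJ)/def2-SVP in the gas phase. What does it cost to bring each partner into shape? The electronic distortion energy of partner B at B3LYP-D3(BJ)/def2-SVP in the gas phase, 10.6 kcal/mol, is smaller than that of partner A, 16.3 kcal/mol. Opposite that cost stands an electronic interaction energy of -20.9 kcal/mol between the two distorted partners at the transition state at B3LYP-D3(BJ)/def2-SVP in the gas phase. How high, then, is the climb? A first answer comes as a 5.9 kcal/mol barrier in electronic energy above the separated molecules at B3LYP-D3(BJ)/def2-SVP in the gas phase. The final figure is an 11.5 kcal/mol barrier in electronic energy with zero-point energy above the separated molecules at ωB97M-V/def2-TZVP//B3LYP-D3(BJ)/def2-SVP in the gas phase. The blind forecast of 16.0 kcal/mol for the barrier in electronic energy with zero-point energy above the separated molecules at ωB97M-V/def2-TZVP//B3LYP-D3(BJ)/def2-SVP in the gas phase came out 4.5 kcal/mol too high.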